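The case under discussion is the step `C[O:5][C:4]Cl.CCC[SiH:3](C)C>>CCC[Si:3](C)(C)[C@H:4](Cl)[O:5]C`. On the left, C4 carries a chlorine atom and, through O5, a methoxy group, while Si3 carries two methyl groups, a propyl group and H3. Reading across the arrow, C4-Si3 forms, C4-H3 forms and Si3-H3 breaks. In the product, C4 bears four different groups: Si3 with its three carbon groups, H3, the chlorine atom and the methoxy group.

The step drawn here, read from left to right, is an insertion of a singlet carbene into the Si-H bond of a hydrosilane.

The saddle point and the minima on both sides were optimised at B3LYP-D3(BJ)/def2-SVP, and each other level discussed here is a single point on those geometries. How high is the barrier at the level of the optimisation? What do the single points give, and how far do their barriers differ from that value?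

The setting, unless another is named: electronic energy, B3LYP-D3(BJ)/def2-SVP, the gas phase, with a barrier measured from the separated molecules. The optimisation level itself yields a barrier of 5.9 kcal/mol above the separated molecules, in electronic energy at B3LYP-D3(BJ)/def2-SVP in the gas phase. The single point that keeps the basis set of the optimisation comes to a barrier of 7.9 kcal/mol above the separated molecules, in electronic energy at ωB97X-D/def2-SVP//B3LYP-D3(BJ)/def2-SVP in the gas phase. The single point that changes the basis set as well comes to a barrier of 8.6 kcal/mol above the separated molecules, in electronic energy at ωB97M-V/def2-TZVP//B3LYP-D3(BJ)/def2-SVP in the gas phase.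

Now the two ends of the step, taken in the same sequence of levels. The optimisation level yields a reaction energy of -66.1 kcal/mol between the separate, relaxed molecules of the two sides, in electronic energy at B3LYP-D3(BJ)/def2-SVP in the gas phase. The single point in the same basis set comes to a reaction energy of -67.7 kcal/mol between the separate, relaxed molecules of the two sides, in electronic energy at ωB97X-D/def2-SVP//B3LYP-D3(BJ)/def2-SVP in the gas phase. The remaining single point comes to a reaction energy of -63.3 kcal/mol between the separate, relaxed molecules of the two sides, in electronic energy at ωB97M-V/def2-TZVP//B3LYP-D3(BJ)/def2-SVP in the gas phase.

What separates each single point from the level of the optimisation at this saddle point? For the single point in the basis set of the optimisation, going from B3LYP-D3(BJ)/def2-SVP to ωB97X-D/def2-SVP//B3LYP-D3(BJ)/def2-SVP, in electronic energy in the gas phase, raises the barrier, counted from the separated molecules, by 2.0 kcal/mol. For the remaining single point, going from B3LYP-D3(BJ)/def2-SVP to ωB97M-V/def2-TZVP//B3LYP-D3(BJ)/def2-SVP, in electronic energy in the gas phase, raises the barrier, counted from the separated molecules, by 2.7 kcal/mol.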